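`CCC[C:5]1=[CH:6][CH2:8][C:9](C)=[CH:3][CH2:4]1`

Look at H8-H4, H8-C8 and C4-H4: which of these bonds have to be made and which broken in `CCC[C:5]1=[CH:6][CH2:8][C:9](C)=[CH:3][CH2:4]1>>CCC[c:5]1[cH:6][cH:8][c:9](C)[cH:3][cH:4]1.[H][H]`? As drawn, from left to right, this step is a loss of dihydrogen from a cyclohexa-1,4-diene to an arene. Begin with the reactant, `CCC[C:5]1=[CH:6][CH2:8][C:9](C)=[CH:3][CH2:4]1`. What do you see in it? You see a six-membered ring with two methylene carbons, C8 and C4, and two ring atoms lying between them on each side. Each of these carbons bears two hydrogens, and one on each is named here after its carbon: H8 on C8, H4 on C4. The two ring double bonds are C6-C5 and C3-C9. C5 carries the propyl chain and C9 the methyl group. Now you can answer the opening question: two bonds break, H8-C8 and C4-H4, and one forms, H8-H4, joining the two named hydrogens into `[H][H]`. And the ring? C8-C6, C8-C9, C5-C4 and C4-C3, single in the diene, gain double-bond character, and `CCC[c:5]1[cH:6][cH:8][c:9](C)[cH:3][cH:4]1` has a new arene ring in which C8 and C4 each bear one hydrogen. Geometries from B3LYP-D3(BJ)/def2-SVP; on them electronic energies in the gas phase, barriers from the reactant at its lowest located minimum. This step's barrier reads 46.5 kcal/mol at B3LYP-D3(BJ)/def2-SVP and 47.1 kcal/mol at B3LYP-D3(BJ)/def2-TZVP, a move by +0.6 kcal/mol. The class's own record, 100 steps computed alike: a median move of +0.4 kcal/mol, eight of ten from +0.2 kcal/mol to +0.6 kcal/mol: this step lies at the upper edge of that span. In eight of ten or more of these steps the class's median, added to the barrier at B3LYP-D3(BJ)/def2-SVP, gave the barrier at B3LYP-D3(BJ)/def2-TZVP to within 0.2 kcal/mol: on a next step of the class computed alike allow for that much. Taken as it is, this step's barrier at B3LYP-D3(BJ)/def2-SVP misses the one at B3LYP-D3(BJ)/def2-TZVP by 0.6 kcal/mol; with the median added it reads 46.9 kcal/mol and misses by 0.2 kcal/mol: within the allowance. This step is one of the 100 steps counted.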